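Tert-butyl member, then trifluoromethyl member: `CC(C)(C)[C:2]1=[CH:1][C@H:6](C)[C:9](=O)[O:3][CH2:7]1>>CC(C)(C)[C:2](/[CH:1]=[CH:6]\C)=[CH2:7].O=[C:9]=[O:3]` and `C[C@@H:6]1[CH:1]=[C:2](C(F)(F)F)[CH2:7][O:3][C:9]1=O>>C/[CH:6]=[CH:1]\[C:2](C(F)(F)F)=[CH2:7].O=[C:9]=[O:3]`.

The two reactions shown share their class: either one, taken from left to right as drawn, is a retro-hetero-Diels-Alder loss of carbon dioxide from a 3,6-dihydro-2-pyranone to a diene.

Same in both: the left-hand side is one molecule, a six-membered ring holding one oxygen and a carbonyl group. Ring order is C1, C2, C7, O3, C9, C6, closing back onto C1; the ring double bond is C1-C2, C9 bears the carbonyl oxygen, C6 bears a methyl group. The right-hand side is two molecules: an open-chain diene with the carbon sequence C7, C2, C1, C6, and carbon dioxide, which holds C9 and O3. Two bonds break: C6-C9 and C7-O3. Every bond on the right joins atoms already joined on the left, so no new connection appears. C6-C1 rises to a double bond, C2-C7 rises to a double bond, O3-C9 rises to a double bond, and C1-C2 drops to a single bond. The one group changed from member to member stands on C2, itself an atom whose bonds change: a tert-butyl group in the tert-butyl member, a trifluoromethyl group in the trifluoromethyl member. On the left-hand side C2 is a ring carbon of the C1-C2 double bond, bonded to C7, one end of the breaking C7-O3. On the right-hand side C2 is the diene carbon between C1 and C7.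

A reaction energy is, for both members, the difference between the separate, relaxed molecules of the two sides, left-hand side subtracted from right-hand side; the same structures, optimised at B3LYP-D3(BJ)/def2-SVP, are used for both kinds of energy, and the harmonic frequencies come from that level; the four reaction energies are computed at B3LYP-D3(BJ)/def2-SVP for the gas phase; two reaction energies within 1.0 kcal/mol of each other are too close to call; otherwise the more negative one is named as the lower; each free energy is that of ideal gases at 1 atm and 298.15 K; one molecule ends as two in both reactions: translation and rotation are gained at the cost of vibration, a gain of entropy that the free energy counts and the electronic energy does not.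

Taken in electronic energy, the reaction energy is 4.5 kcal/mol in the tert-butyl member's case and 3.4 kcal/mol in the trifluoromethyl member's: a difference of 1.1 kcal/mol, and the trifluoromethyl member lies lower.

The tert-butyl member has a reaction energy of -10.8 kcal/mol in free energy, the trifluoromethyl member one of -11.4 kcal/mol: a difference of 0.6 kcal/mol, too close to call.

The trifluoromethyl member's reaction energy less the tert-butyl member's equals the energy of an exchange on paper, in which the trifluoromethyl member's reaction runs forwards and the tert-butyl member's backwards.

The shifts from electronic energy to free energy are -15.3 kcal/mol (the tert-butyl member) and -14.8 kcal/mol (the trifluoromethyl member); the difference between the two changes by 0.5 kcal/mol, from -1.1 kcal/mol to -0.6 kcal/mol.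

For 300 pairs from 247 reactions of the class, this change of the kind of energy shifts a reaction energy by 14.4 kcal/mol and the difference within a pair by 0.5 kcal/mol, median sizes; in eight pairs out of ten the difference changes by at most 1.2 kcal/mol; ranking is possible in electronic energy for 215 pairs: in free energy the ranking comes out the same in 176, opposite in 1, too close to call in 38; this pair was itself counted.

For one more pair from the class, the difference in free energy can be put equal to the one in electronic energy, a rule that is off by 1.2 kcal/mol or less eight times out of ten; in 176 of the 215 ranked pairs the lower member stays the same; single reaction energies are shifted at least twice as much, 14.4 kcal/mol against 0.5 kcal/mol in the median; the 1.2 kcal/mol reflects how the differences scatter, not how accurate the harmonic treatment is.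

The rule, applied to this pair, misses by 0.5 kcal/mol, within the 1.2 kcal/mol allowed; in electronic energy the lower reaction energy belongs to the trifluoromethyl member; in free energy the call is too close.

How often such an estimate holds was counted on some computed cases of the class; for further cases it may hold less often.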